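Bonds to make and break, as drawn in `CC[C:7](=[O:3])/[CH:2]=[C:6](/C)[O:1][C:8](=O)COC>>CC/[C:7]([O:3][C:8](=O)COC)=[CH:2]/[C:6](C)=[O:1]`: O3-C8 forms and O1-C8 breaks, which hands the acyl carbon C8 from one oxygen to the other. Reading the reactant: it is an ester of an enol. O1 links C8 to the alkene carbon C6, and C6 is double-bonded to C2, which carries a single hydrogen. C6 bears a methyl group. C2 is joined to C7, a ketone carbon with O3 as its carbonyl oxygen and an ethyl group as its other substituent. C8 is the ester carbonyl carbon, with its own doubly bonded oxygen and a methoxymethyl group on it. Along the chain of O3, C7, C2, C6 and O1, C7-C2 rises to a double bond, C6-O1 rises to a double bond, O3-C7 drops to a single bond and C2-C6 drops to a single bond. What is new in the product: O3 is now the ester oxygen, linking C8 to the enol carbon C7, and O1 is the carbonyl oxygen of a methyl ketone at C6.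

This reaction's class has a card (the numbers of one class's reactions, counted together), which rests on 38 reactions of our own computing; each is, as drawn, a 1,5-shift of an acyl group between the two oxygens of an enol ester of a 1,3-dicarbonyl compound; they all start from an enol formate, acetate or other ester formed at the acetyl group of a 1,3-diketone, or an enol acetate formed at the formyl group of a 3-oxoaldehyde; each holds 9 to 13 non-hydrogen atoms in all. A barrier counts from the minimum at the reactant end of the path; all energies are electronic, at ωB97M-V/def2-TZVP//B3LYP-D3(BJ)/def2-SVP in the gas phase. Half of the card's barriers lie under 14.3 kcal/mol, half over it; the middle eight tenths reach from 11.6 kcal/mol to 15.7 kcal/mol. How far the median of the others carries as an estimate, the members show: left out in turn and given it, they are missed by 1.5 kcal/mol on the mean; for 71% of them it lies within two kcal/mol. Made without this reaction, the estimate is 14.3 kcal/mol. This reaction's barrier from the calculation itself is 15.6 kcal/mol. This barrier lies at the upper edge of the span in which eight of ten of the card's barriers lie, within 0.1 kcal/mol of that end. The estimate came out 1.3 kcal/mol too low, a miss about as large as the card's mean error of 1.5 kcal/mol. At the saddle point, the card has O3-C8 between 1.67 Å and 1.77 Å in eight of ten reactions and estimates 1.74 Å; calculated: 1.71 Å; the card has O1-C8 between 1.67 Å and 1.78 Å in eight of ten reactions and estimates 1.74 Å; calculated: 1.72 Å.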